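On seeing `[C-:4]#[N+:6][CH:1](N)CO` beside `[N:6]#[C:4][CH:1](N)CO`, the forecaster thought of a carbon atom that changes partners across a triple bond. The structures as drawn say this much: C1 carries an amino group and a hydroxymethyl group, it is bonded to N6 in the reactant and to C4 in the product. C1-N6 breaks and C1-C4 forms, and the three reacting atoms make a ring of three at the transition state.

How high should the climb be? The forecaster reasoned that the triple bond would have to bend and that the migrating carbon would have to pass through a bridged arrangement. It expected this to make the barrier high for a plain alkyl group. The forecaster argued that C1 should take on some cationic character on the way. It reasoned that the lone pair of the amino group could steady that charge, so the guessed barrier should come down by some amount. The hydroxymethyl group was thought to count for nothing either way.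

Where should the migrating carbon stand? The forecaster pictured a bridge in which C1 would sit about equally distant from N6 and from C4. It expected both distances to be stretched beyond those of ordinary single bonds, and it guessed the new contact a shade the longer of the two.

What should the transition state look like along the path? The forecaster thought that the gain in energy on going to the cyano group might push the saddle point toward the reactant side. It judged that a bridge should by its nature lie in the middle, and it guessed central.

Now the geometry. In the optimised reactant the bond to be given up appears as C1-N6 at 1.45 Å at the reactant end of the path. At the saddle point the same pair of atoms shows C1-N6 at 2.20 Å at the transition state. The forecast of 1.82 Å for C1-N6 came out 0.38 Å too short.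

The other side of the bridge comes next. The optimised saddle point has C1-C4 at 2.20 Å, and the path ends with C1-C4 at 1.48 Å at the product end of the path. For this distance, the blind forecast of 1.88 Å for C1-C4 at the transition state came out 0.32 Å too short.

How far have the two bonds come? A convention is needed for that: by bond order is meant the Wiberg bond order in the IAO basis, by charge the IAO charge, at B3LYP-D3(BJ)/def2-SVP. In the calculation C1-N6 stands at 77% of its change in bond order at the transition state, while C1-C4 stands at 24% of its change in bond order. In bond orders the bridge has C1-N6 with a bond order of 0.24 and C1-C4 with a bond order of 0.26. Over both bonds, the two forming and breaking bonds have made 50% of their change in bond order on average. On the place of the saddle point along the path, the blind forecast that the transition state would be central holds: the saddle point is central.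

The energy is left. One more convention: what follows is electronic energy at ωB97M-V/def2-TZVP on geometries from B3LYP-D3(BJ)/def2-SVP in the gas phase wherever nothing else is named, with each barrier counted from the minimum at the reactant end of the path. The end of the path lies at a reaction energy of -20.5 kcal/mol in electronic energy between the minima at the two ends of the path at ωB97M-V/def2-TZVP//B3LYP-D3(BJ)/def2-SVP in the gas phase. The climb to the three-membered bridge comes out as a barrier of 29.4 kcal/mol in electronic energy above the minimum at the reactant end of the path at ωB97M-V/def2-TZVP//B3LYP-D3(BJ)/def2-SVP in the gas phase. The blind forecast of 35.0 kcal/mol for the barrier in electronic energy above the minimum at the reactant end of the path at ωB97M-V/def2-TZVP//B3LYP-D3(BJ)/def2-SVP in the gas phase came out 5.6 kcal/mol too high.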